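The question is this: for the reaction `C[B:8](C)[CH2:2]/[CH:7]=[CH:4]/c1ccc([N+](=O)[O-])cc1>>C[B:8](C)[C@@H:4](c1ccc([N+](=O)[O-])cc1)[CH:7]=[CH2:2]`, which bonds change, and how high is the barrier?

On the left, boron B8 carries two methyl groups and the methylene carbon C2, which makes three carbon substituents on boron. C2 is joined to C7, and C7 is joined by a double bond to C4. C4 carries one hydrogen and a benzene ring, and that six-membered ring holds a nitro group para to the chain. C7 carries one hydrogen and C2 carries two. The double bond is drawn trans, with C2 and the ring on opposite sides of it.

On the right, the same atoms stand in a new arrangement. B8 keeps its two methyl groups, and its remaining bond runs to C4. C4 now carries B8, the ring, one hydrogen and C7. These are four different groups, so C4 is a stereocentre, and the product is drawn as one enantiomer. C7 and C2 now make up a vinyl group, with C2 as its methylene end. The atoms on the two sides are the same, so the reaction is an isomerisation, and boron stands at the other end of the three-carbon chain.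

The bond changes can be read off directly. B8-C4 forms and B8-C2 breaks. C2-C7 rises to a double bond, and C7-C4 drops to a single bond. The reaction as drawn is one step, with these four changes in the same step. The bonds to the methyl groups, the ring and the nitro group stay as drawn on both sides. What remains to be answered is the height of the barrier for this step.

Each number in a solvent rests on single points at the gas-phase geometries, in electronic energy at B3LYP-D3(BJ)/def2-SVP, and is set against the gas phase; the barrier is counted from the minimum at the reactant end of the path; up to 0.5 kcal/mol counts as about the same. The calculation finds a barrier of 16.0 kcal/mol in the gas phase. For acetonitrile, the conductor-like model lowers the barrier by 0.8 kcal/mol; SMD lowers it by 0.7 kcal/mol. For toluene, the conductor-like model lowers the barrier by 0.4 kcal/mol; SMD leaves it unchanged to the tenth of a kcal/mol: both count as about the same as in the gas phase. Acetonitrile and toluene leave the barrier about where the other does, 0.4 kcal/mol apart, both in the conductor-like model. The charges are IAO charges. The labelled atoms are boron B8 and the three chain carbons C2, C7 and C4, and at them B8-C4 forms, B8-C2 breaks, C2-C7 rises to a double bond and C7-C4 drops to a single bond. At the transition state the labelled atoms bear 0.25 e less charge, signs aside, than at the reactant end of the path. In every 100 steps computed alike whose labelled atoms bear over 0.10 e less charge, signs aside, at the transition state, acetonitrile in the conductor-like model lowers the barrier in 31, raises it in 34 and leaves it about the same in 35: this step belongs to the 31 with the lower barrier; in SMD acetonitrile lowers this step's barrier.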